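Start with what hangs on the reacting atoms in `COC(=O)C[C:5]#[N+:1][S-:8].C[C:9]#[C:6]C(F)F>>COC(=O)C[c:5]1[n:1][s:8][c:9](C)[c:6]1C(F)F`. The step drawn here, read from left to right, is a 1,3-dipolar cycloaddition of a nitrile sulfide to an alkyne. The nitrile sulfide is `COC(=O)C[C:5]#[N+:1][S-:8]`, a chain of three reacting atoms joined in the order C5, N1, S8. C5 is triply bonded to N1 and carries a methylene group, and that methylene carries a methyl ester, so the carbonyl carbon of the ester stands one atom away from C5. N1 bears the formal plus charge and has no group of its own. S8 bears the formal minus charge and ends the chain, with nothing else on it.

The alkyne is `C[C:9]#[C:6]C(F)F`, with C6 and C9 joined by the triple bond. C9 carries a plain methyl group. C6 carries a difluoromethyl group, so two fluorines sit on the carbon right next to C6. The two ends of this alkyne differ, and the two partners can therefore meet two ways round. The way drawn here puts the reacting carbon of the nitrile sulfide onto the alkyne carbon with the difluoromethyl group, and the sulfur onto the alkyne carbon with the methyl group.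

Now the account of the bonds. Two bonds form in this one step: C5-C6 and S8-C9. Nothing on the drawing breaks outright. C5-N1 and C6-C9 are both triple bonds on the left and both stand as ring bonds on the right, with their order gone down. The nitrogen-sulfur bond stays in place.

The product is `COC(=O)C[c:5]1[n:1][s:8][c:9](C)[c:6]1C(F)F`, which has a five-membered ring of three carbons, one nitrogen and one sulfur. Going round it from C5, the atoms run N1, S8, C9, C6 and back to C5. The formal charges of the left-hand side are gone from the drawing. The methylene with its ester stays on C5, the difluoromethyl group stays on C6, and the methyl group stays on C9, each of them unchanged as drawn.

How far have C5-C6 and S8-C9 come at the saddle point of this step?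

At B3LYP-D3(BJ)/def2-SVP in the gas phase: electronic energies, counted from the complex of the two partners; a bond's progress is the share made of its change in Wiberg bond order between the path's two ends. The barrier comes to 14.5 kcal/mol, the reaction energy to -74.2 kcal/mol. At the saddle point C5-C6 measures 2.38 Å (bond order 0.20) and S8-C9 measures 2.73 Å (bond order 0.22). At the saddle point the two forming bonds have come 18% of their way on the mean; its class, 205 steps computed alike, has a median of 18%, with eight of ten from 16% to 20%: this step lies inside that span. Cut in two at their median reaction energy, -75.4 kcal/mol, these steps part so: the more downhill half has its saddle points at a median of 17%, the other half at 19%: in this class the bonds have come less far at the saddle points of the more downhill steps; this step is of the less downhill half. Three classes, computed alike and ordered by their median reaction energies, each with that median and, behind it, the median of how far the bonds have come at its saddle points: this step's own class, 205 steps: -75.4 kcal/mol, 18%; 32 steps of the kind a cycloreversion of a primary ozonide to a carbonyl oxide and a carbonyl compound: -10.1 kcal/mol, 54%; 128 steps of the kind a loss of dihydrogen from a five-membered ring (a 1,4-elimination across the ring): +10.1 kcal/mol, 47%. In this step's class the bonds have come within 2 points of the class's median in eight of ten or more of the steps: so much to allow for on a next step of the class; less far the more downhill that next step is. On the same geometries the more reliable ωB97M-V/def2-TZVP gives this step a reaction energy of -82.6 kcal/mol. At ωB97M-V/def2-TZVP the median reaction energy for this step's class would be about -83 kcal/mol in place of -75.4 kcal/mol.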